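`C[C:6]1=[C:9](F)[CH2:7][C:2](=O)[O:5][CH2:4]1>>C[C:6]([C:9](F)=[CH2:7])=[CH2:4].O=[C:2]=[O:5]`

`COc1ccc([C:9]2=[C:6](C)[CH2:4][O:5][C:2](=O)[CH2:7]2)cc1>>COc1ccc([C:9]([C:6](C)=[CH2:4])=[CH2:7])cc1.O=[C:2]=[O:5]`

The two reactions shown share their class: either one, taken from left to right as drawn, is a retro-hetero-Diels-Alder loss of carbon dioxide from a 3,6-dihydro-2-pyranone to a diene.

The fluoro member and the 4-methoxyphenyl member start from the same six-membered ring, a cyclic ester with one carbon-carbon double bond in it. Reading round the ring: C6 carries a methyl group and is double-bonded to C9; C9 is bonded to the methylene carbon C7; C7 is bonded to the carbonyl carbon C2; C2 is bonded to the ring oxygen O5; O5 is bonded to the methylene carbon C4; and C4 is bonded back to C6. On the right-hand side of each reaction stand two molecules: carbon dioxide, built from C2, O5 and the carbonyl oxygen, and an open-chain diene with the carbon chain C4, C6, C9, C7 and methylene ends at C4 and C7. For both members, C7-C2 and C4-O5 break. C7-C9 rises to a double bond, C6-C4 rises to a double bond, O5-C2 rises to a double bond, and C9-C6 drops to a single bond. The one group that is changed stands on C9: a fluorine atom in the fluoro member, and in the 4-methoxyphenyl member a benzene ring bound through one ring carbon, with a methoxy group on the ring carbon opposite. C9 is an atom whose bonds change, and the group sits directly on it on each side. Of the bonds that break, C7-C2 starts at C7, next to C9, and C4-O5 starts at C4, two atoms away from C9.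

At neither level is a structure relaxed again: reactants and products stand as optimised at B3LYP-D3(BJ)/def2-SVP; neither the kind of energy nor the medium changes: each number is an electronic reaction energy in the gas phase; lower means more negative or less positive, and a lower member is named only where the two differ by more than 1.0 kcal/mol; right-hand side less left-hand side, taken between the separate, relaxed molecules of the two sides: that is either member's reaction energy.

For the reaction energy at B3LYP-D3(BJ)/def2-SVP the calculation returns 1.7 kcal/mol for the fluoro member and 4.7 kcal/mol for the 4-methoxyphenyl member; the difference comes to 3.0 kcal/mol, and the lower value belongs to the fluoro member.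

At ωB97M-V/def2-TZVP the fluoro member shows a reaction energy of 0.7 kcal/mol, the 4-methoxyphenyl member one of 3.4 kcal/mol; the difference comes to 2.7 kcal/mol, and the lower value belongs to the fluoro member.

On paper, the 4-methoxyphenyl member's reaction forwards and the fluoro member's backwards add up to an exchange, whose energy is the 4-methoxyphenyl member's reaction energy less the fluoro member's.

On going from B3LYP-D3(BJ)/def2-SVP to ωB97M-V/def2-TZVP the reaction energy of the fluoro member shifts by -1.0 kcal/mol, the one of the 4-methoxyphenyl member by -1.3 kcal/mol; the difference was +3.0 kcal/mol and becomes +2.7 kcal/mol: a change of 0.3 kcal/mol.

The count for this class covers 388 pairs built from 307 reactions: by size, reaction energies shift by 1.3 kcal/mol in the median and differences change by 0.4 kcal/mol; eight in ten differences change by no more than 1.3 kcal/mol; of 286 pairs with a lower member at B3LYP-D3(BJ)/def2-SVP, that member is still the lower at ωB97M-V/def2-TZVP in 255, the other one in none, and the call is too close in 31; the pairs counted for the class include this pair.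

In the case of one more pair from this class, estimate the difference at ωB97M-V/def2-TZVP by the one at B3LYP-D3(BJ)/def2-SVP; eight times out of ten the two lie within 1.3 kcal/mol; in 255 of the 286 ranked pairs the lower member stays the same; for a single reaction energy the median shift is 1.3 kcal/mol: at least twice a difference's 0.4 kcal/mol; agreement between the two settings is counted; the accuracy of either level is a separate matter.

This pair: a change of 0.3 kcal/mol in the difference, within the 1.3 kcal/mol that covers eight pairs in ten; and the fluoro member keeps the lower reaction energy from B3LYP-D3(BJ)/def2-SVP to ωB97M-V/def2-TZVP.

How often such an estimate holds was counted on some computed cases of the class; for further cases it may hold less often.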